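In the sulfine `N#CC/[CH:7]=[S+:1]/[O-:5]`, C7 carries a cyanomethyl group and one hydrogen, and the formal charges stand on S1, positive, and O5, negative. In the alkyne `CC(=O)[C:2]#[CH:9]`, C2 carries an acetyl group and C9 carries one hydrogen. The product as drawn is `CC(=O)[C:2]1=[CH:9][C@@H:7](CC#N)[S:1][O:5]1`, a five-membered ring of C2, C9, C7, S1 and O5, with the acetyl group on C2, the cyanomethyl group on C7, and no formal charges. Reading the two sides against each other, two bonds form: C7-C9 joins the carbon bearing the cyanomethyl group to the alkyne carbon bearing hydrogen, and O5-C2 joins the oxygen to the carbon bearing the acetyl group. C7-S1 drops to a single bond, and C9-C2, a triple bond on the left, is a double bond on the right. The step drawn here, read from left to right, is a 1,3-dipolar cycloaddition of a sulfine (a thiocarbonyl oxide) to an alkyne.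

At the saddle point, the reacting atoms form a ring of five atoms. This saddle point and the minima on both sides were optimised at B3LYP-D3(BJ)/def2-SVP in gas phase, and every other level named below is a single point on those geometries. How high does the saddle point stand at each level? What reaction energy comes with each? And how far does each barrier differ from the one at the level of the geometries?

For this discussion, unless something else is named, an energy here is an electronic energy at B3LYP-D3(BJ)/def2-SVP in the gas phase, and a barrier is counted from the separated molecules. The optimisation level itself gives a barrier of 5.7 kcal/mol in electronic energy above the separated molecules at B3LYP-D3(BJ)/def2-SVP in the gas phase. The first single point returns a barrier of 12.9 kcal/mol in electronic energy above the separated molecules at B3LYP-D3(BJ)/def2-TZVP//B3LYP-D3(BJ)/def2-SVP in the gas phase. The next two yield a barrier of 16.5 kcal/mol in electronic energy above the separated molecules at M06-2X/def2-TZVP//B3LYP-D3(BJ)/def2-SVP in the gas phase and a barrier of 16.7 kcal/mol in electronic energy above the separated molecules at ωB97M-V/def2-TZVP//B3LYP-D3(BJ)/def2-SVP in the gas phase. The last single point comes to a barrier of 11.3 kcal/mol in electronic energy above the separated molecules at ωB97X-D/def2-SVP//B3LYP-D3(BJ)/def2-SVP in the gas phase.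

The product side is taken in the same sequence of levels. The computed values begin with a -72.6 kcal/mol reaction energy in electronic energy between the separate, relaxed molecules of the two sides at B3LYP-D3(BJ)/def2-SVP in the gas phase. Next stands a -53.1 kcal/mol reaction energy in electronic energy between the separate, relaxed molecules of the two sides at B3LYP-D3(BJ)/def2-TZVP//B3LYP-D3(BJ)/def2-SVP in the gas phase. The two following entries are a -59.3 kcal/mol reaction energy in electronic energy between the separate, relaxed molecules of the two sides at M06-2X/def2-TZVP//B3LYP-D3(BJ)/def2-SVP in the gas phase and a -59.2 kcal/mol reaction energy in electronic energy between the separate, relaxed molecules of the two sides at ωB97M-V/def2-TZVP//B3LYP-D3(BJ)/def2-SVP in the gas phase. The sequence closes with a -76.4 kcal/mol reaction energy in electronic energy between the separate, relaxed molecules of the two sides at ωB97X-D/def2-SVP//B3LYP-D3(BJ)/def2-SVP in the gas phase.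

The barriers can now be set, one by one, against the level of the geometries. Going from B3LYP-D3(BJ)/def2-SVP to B3LYP-D3(BJ)/def2-TZVP//B3LYP-D3(BJ)/def2-SVP, in electronic energy in the gas phase, raises the barrier, counted from the separated molecules, by 7.2 kcal/mol. Likewise, going from B3LYP-D3(BJ)/def2-SVP to M06-2X/def2-TZVP//B3LYP-D3(BJ)/def2-SVP, in electronic energy in the gas phase, raises the barrier, counted from the separated molecules, by 10.9 kcal/mol. For the third single point, going from B3LYP-D3(BJ)/def2-SVP to ωB97M-V/def2-TZVP//B3LYP-D3(BJ)/def2-SVP, in electronic energy in the gas phase, raises the barrier, counted from the separated molecules, by 11.0 kcal/mol. Finally, going from B3LYP-D3(BJ)/def2-SVP to ωB97X-D/def2-SVP//B3LYP-D3(BJ)/def2-SVP, in electronic energy in the gas phase, raises the barrier, counted from the separated molecules, by 5.6 kcal/mol.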